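`Cl[C:5]1=[CH:1]C[CH:3]=[CH:2]1.COC(OC)[CH:9]=[O:7]`

The ring of atoms in which the bonds change holds six atoms at the saddle point, C1, C5, C2, C3, O7 and C9, and it belongs to the step `Cl[C:5]1=[CH:1]C[CH:3]=[CH:2]1.COC(OC)[CH:9]=[O:7]>>COC(OC)[C@@H:9]1[C@@H:1]2C[C@@H:3]([CH:2]=[C:5]2Cl)[O:7]1`. The step drawn here, read from left to right, is a hetero-Diels-Alder reaction of a diene with a heterodienophile. In the first molecule, C1, C5, C2 and C3 lie in a five-membered ring closed by a methylene group, and chlorine sits on C5. In the second, C9 carries the dimethoxymethyl group and a double bond to O7. Two bonds form: C1-C9 and C3-O7. C1-C5, C2-C3 and C9-O7 each drop to a single bond, and C5-C2 rises to a double bond. The saddle point has the exo shape, with dimethoxymethyl as the reference group.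

The saddle point and the minima on both sides were optimised at B3LYP-D3(BJ)/def2-SVP, and every other level is a single point on those geometries. How high is the barrier at each level, and how far apart do the numbers lie? Unless something else is named, barriers are counted from the separated molecules and given in electronic energy, in the gas phase, at B3LYP-D3(BJ)/def2-SVP.

Two levels come up for comparison at the outset, B3LYP/6-31G(d) and B3LYP/def2-SVP. In electronic energy in the gas phase, the change from B3LYP-D3(BJ)/def2-SVP to B3LYP/6-31G(d)//B3LYP-D3(BJ)/def2-SVP raises the barrier, counted from the separated molecules, by 7.5 kcal/mol. For the second of the pair, in electronic energy in the gas phase, the change from B3LYP-D3(BJ)/def2-SVP to B3LYP/def2-SVP//B3LYP-D3(BJ)/def2-SVP raises the barrier, counted from the separated molecules, by 7.9 kcal/mol. The basis set alone differs at the next level: in electronic energy in the gas phase, the change from B3LYP-D3(BJ)/def2-SVP to B3LYP-D3(BJ)/def2-TZVP//B3LYP-D3(BJ)/def2-SVP raises the barrier, counted from the separated molecules, by 4.0 kcal/mol. Two levels remain. In electronic energy in the gas phase, the change from B3LYP-D3(BJ)/def2-SVP to M06-2X/6-311+G(d,p)//B3LYP-D3(BJ)/def2-SVP raises the barrier, counted from the separated molecules, by 4.1 kcal/mol. For the final one, in electronic energy in the gas phase, the change from B3LYP-D3(BJ)/def2-SVP to ωB97X-D/def2-TZVP//B3LYP-D3(BJ)/def2-SVP raises the barrier, counted from the separated molecules, by 6.3 kcal/mol.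

Now the barriers, in the same order of levels, opening with the geometry's own: on the geometries optimised at B3LYP-D3(BJ)/def2-SVP, the saddle point's and those of the minima on both sides, the barrier in electronic energy above the separated molecules in the gas phase comes to 12.4 kcal/mol at B3LYP-D3(BJ)/def2-SVP, 19.9 kcal/mol at B3LYP/6-31G(d), 20.3 kcal/mol at B3LYP/def2-SVP, 16.4 kcal/mol at B3LYP-D3(BJ)/def2-TZVP, 16.5 kcal/mol at M06-2X/6-311+G(d,p) and 18.7 kcal/mol at ωB97X-D/def2-TZVP.

What does the reaction energy come to at each level? The step has a reaction energy that comes to -15.1 kcal/mol between the separate, relaxed molecules of the two sides, in electronic energy at B3LYP-D3(BJ)/def2-SVP in the gas phase. The pair taken up at the outset gives a reaction energy that comes to -7.5 kcal/mol between the separate, relaxed molecules of the two sides, in electronic energy at B3LYP/6-31G(d)//B3LYP-D3(BJ)/def2-SVP in the gas phase, and then a reaction energy that comes to -7.5 kcal/mol between the separate, relaxed molecules of the two sides, in electronic energy at B3LYP/def2-SVP//B3LYP-D3(BJ)/def2-SVP in the gas phase. The level that differs in basis set alone gives a reaction energy that comes to -7.5 kcal/mol between the separate, relaxed molecules of the two sides, in electronic energy at B3LYP-D3(BJ)/def2-TZVP//B3LYP-D3(BJ)/def2-SVP in the gas phase. The remaining two levels give a reaction energy that comes to -15.8 kcal/mol between the separate, relaxed molecules of the two sides, in electronic energy at M06-2X/6-311+G(d,p)//B3LYP-D3(BJ)/def2-SVP in the gas phase, and then a reaction energy that comes to -12.9 kcal/mol between the separate, relaxed molecules of the two sides, in electronic energy at ωB97X-D/def2-TZVP//B3LYP-D3(BJ)/def2-SVP in the gas phase.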